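On seeing the structures, the forecaster thought of a formyl group changing places. The reactant is `C=[C:4]=[N:8][N:7](N)[CH:9]=O` and the product is `C=[C:4](/[N:8]=[N:7]/N)[CH:9]=O`. Read off the drawings, the aldehyde carbon C9 sits on the nitrogen N7 in the reactant and on the carbon C4 in the product. C9-N7 breaks and C4-C9 forms. C4-N8 drops to a single bond, and N8-N7 rises to a double bond. The four atoms C4, N8, N7 and C9 make up a ring of four at the transition state.

The forecaster pictured the migrating carbon as partly bound to both of its partners in that small ring. It reasoned that C4 should act as the nucleophilic partner and that C9 should act as the electrophilic one. The forecaster argued that the amino group on N7 would push electron density toward N7, and that this would weaken the bond to C9. It thought that the same push would steady the growing double bond between the two nitrogens. The forecaster judged the four-membered shift to be geometrically awkward, so it expected a barrier that was neither small nor prohibitive. It reasoned that the nitrogen lone pairs and the amino group should bring the cost down. The forecaster expected the product to be the better stabilised side, so the transition state should not be pushed toward the product. For the geometry, it expected the new carbon-carbon bond to be long at the transition state. It expected the carbon-nitrogen bond to be stretched well beyond a normal single bond but not severed. The forecaster concluded that both bonds would have made about equal shares of their change, and that the transition state would be central.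

Now to what the calculation gives, geometry before energy. The saddle point shows C9-N7 at 1.56 Å and C4-C9 at 1.99 Å at the transition state. A word on definitions comes before the bond orders: the charges are IAO charges and the bond orders are of Wiberg's kind, in the IAO basis, at B3LYP-D3(BJ)/def2-SVP on the data set's geometries. At the migrating carbon the calculation gives a C9-N7 bond order of 0.78 at the transition state and a C4-C9 bond order of 0.43. On the share of the change that each has made: C9-N7 stands at 35% of its change in bond order, and C4-C9 stands at 41% of its change in bond order. On the pair as a whole: the two forming and breaking bonds have made 38% of their change in bond order on average. The other two edges of the ring show a C4-N8 bond order of 1.39 and an N8-N7 bond order of 1.38. The charges on three of the ring atoms come out as 0.22 e on C9, 0.01 e on C4 and 0.11 e on N7.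

The next question is how high the saddle point stands. On the convention: energies are given in electronic energy at B3LYP-D3/TZVP in the gas phase, unless something else is named, and a barrier is counted from the reactant as the data set optimised it on its own. Bond orders and charges are ours, at B3LYP-D3(BJ)/def2-SVP on the geometries of the RGD1 data set; the energies are that set's own, at B3LYP-D3/TZVP; the set assigned the saddle point to this reaction with a trained classifier, and it reports no path followed from it at a DFT level. The data set lists this step in the opposite direction: the side told here as the reactant is the one that it lists as the product, and the barrier told here is counted from the data set's own energies of the saddle point and of that side. For the formyl shift the calculation gives a barrier of 51.5 kcal/mol in electronic energy at B3LYP-D3/TZVP in the gas phase (above the reactant as the data set optimised it on its own). Between the two sides it gives a reaction energy in electronic energy at B3LYP-D3/TZVP in the gas phase (between the molecules of the two sides, each as the data set optimised it on its own) that comes to -8.9 kcal/mol. For the way back it gives a reverse barrier of 60.4 kcal/mol in electronic energy at B3LYP-D3/TZVP in the gas phase (above the product as the data set optimised it on its own).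

That leaves the four items of the forecast, taken one by one. On the barrier: the blind forecast of 28.0 kcal/mol for the barrier in electronic energy at B3LYP-D3/TZVP in the gas phase (above the reactant as the data set optimised it on its own) lies 23.5 kcal/mol under the calculated value. On the breaking bond: the blind forecast of 1.85 Å for C9-N7 at the transition state is 0.29 Å longer than the calculated value. On the forming bond: the forecast of 2.05 Å for C4-C9 is 0.06 Å longer than the calculated value and counts as a hit. On the position of the transition state: the blind forecast that the transition state would be central does not hold: the transition state is early.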